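How does the step `[CH3:3][OH:8].C1CC1[N:7]=[CH2:6]>>[CH2:3]=[O:8].C1CC1[NH:7][CH3:6]` run, and how high is its barrier?

At first sight of these structures the forecaster pictured one concerted shift around a ring, with H8 expected to move from O8 to N7 and H3 expected to move from C3 to C6. Let us hold on to that thought for a moment and read the drawing slowly. The step drawn here, read from left to right, is an uncatalysed transfer of two hydrogens from an alcohol to an imine.

Keep the labels in front of you from here on. On the left, C3 is bonded to O8 and carries H3, and O8 carries H8. The other molecule has a double bond between C6 and N7, and the cyclopropyl group stands on N7. On the right the same atoms have new partners: H3-C6 and H8-N7 form, while H3-C3 and O8-H8 break. C3-O8 rises to a double bond and C6-N7 drops to a single bond. Partner A is `[CH3:3][OH:8]`, which bears C3, H8, O8 and H3, and partner B is `[CH2:6]=[N:7]C1CC1`, which bears C6 and N7.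

You may ask what ties the two hydrogens to each other. The forecaster reasoned that the two halves would reinforce each other. Loss of H8 should give O8 alkoxide character and should loosen the bond from C3 to H3. Arrival of H3 at C6 should make N7 more basic, and N7 should then pull harder on H8. The forecaster judged that dehydrogenating the alcohol would cost about what hydrogenating the carbon-nitrogen double bond would return, and it concluded that the transition state should lie near the middle of the path. The forecaster expected a central transition state. The forecaster inferred the barrier from other uncatalysed cyclic transfers in which a hydride would move between two carbons. The forecaster expected the proton transfer to be somewhat less advanced than the hydride transfer, because the hydride motion would build the basicity that would pull the proton. It concluded that O8-H8 should be stretched only modestly and that H8-N7 should still be long.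

With those expectations written down, we turn to the calculation, and everything from here on is what it gives. The level is ωB97M-V/def2-TZVP//B3LYP-D3(BJ)/def2-SVP in the gas phase and the energies are given in enthalpy, unless something else is named; a barrier is counted from the complex of the two partners.

Begin with the two molecules as they meet, and with their frontier orbitals. The gap from the HOMO of partner A to the LUMO of partner B at B3LYP-D3(BJ)/def2-SVP, 7.0 eV, is smaller than the gap from the HOMO of partner B to the LUMO of partner A at B3LYP-D3(BJ)/def2-SVP, 8.4 eV.

Next comes the cost of bringing the two partners into the shape they have at the transition state. Both hydrogens leave partner A. The electronic distortion energy of partner A at B3LYP-D3(BJ)/def2-SVP in the gas phase, 63.8 kcal/mol, is larger than that of partner B, 11.0 kcal/mol. The 63.8 kcal/mol of electronic energy to distort partner A, the 11.0 kcal/mol of electronic energy to distort partner B and the electronic interaction energy of -54.0 kcal/mol between them add up to the barrier of 20.8 kcal/mol in electronic energy above the separated molecules at B3LYP-D3(BJ)/def2-SVP in the gas phase. Keep that figure apart from the height you asked about, which has another kind of energy and another zero. For the step you asked about, the calculation arrives at a 35.8 kcal/mol barrier in enthalpy above the complex of the two partners at ωB97M-V/def2-TZVP//B3LYP-D3(BJ)/def2-SVP in the gas phase. The blind forecast of 39.0 kcal/mol for the barrier in enthalpy above the complex of the two partners at ωB97M-V/def2-TZVP//B3LYP-D3(BJ)/def2-SVP in the gas phase was 3.2 kcal/mol too high.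

Now go to the transition state itself and follow H8. On the oxygen side, the calculation has O8-H8 at 0.98 Å at the reactant end of the path and O8-H8 at 1.39 Å at the transition state. The forecast of 1.15 Å for O8-H8 was 0.24 Å too short. On the nitrogen side, the path has H8-N7 at 1.02 Å at the product end of the path and H8-N7 at 1.14 Å at the transition state. The forecast of 1.35 Å for H8-N7 was 0.21 Å too long.

The second hydrogen travels between the two carbons. The optimised structure has H3-C3 at 1.28 Å and H3-C6 at 1.53 Å.

That leaves the look of the transition state, and for it we need bond orders and charges. The bond orders are of Wiberg's kind, in the IAO basis and the charges are IAO charges, at B3LYP-D3(BJ)/def2-SVP. Among the bonds that break, the bond order of O8-H8 at the transition state, 0.27, is smaller than that of H3-C3, 0.60. Among the bonds that form, the bond order of H3-C6 at the transition state, 0.33, is smaller than that of H8-N7, 0.62.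

Two carbons deserve a look as well. For the carbon that bears O8, the calculation has a charge of -0.16 e on C3 at the reactant end of the path and a charge of -0.05 e on C3 at the transition state. For the carbon that receives H3, the path has a charge of -0.11 e on C6 at the reactant end of the path and a charge of -0.13 e on C6 at the transition state. Between the two molecules, partner A has taken up 0.04 e of charge at the transition state, and partner B has given up 0.04 e of charge at the transition state.

Now measure each bond against the two ends of the path. Around H8, O8-H8 has made 66% of its change in bond order at the transition state, and H8-N7 has made 65% of its change in bond order. Around H3, H3-C3 has made 37% of its change in bond order, and H3-C6 has made 35% of its change in bond order. The forecast that the proton transfer would be less advanced than the hydride transfer does not hold: the proton is further along. On average the four forming and breaking bonds stand at 51% of their change in bond order. The blind forecast that the transition state would be central holds: the transition state is central.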